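The question is which bonds change in the step `C[C:1](C)([CH:7]=O)[CH:6]=[C:2]=O>>C[C:1]1(C)[C:2](=O)[CH:6]1[CH:7]=O`, what its barrier is in two kinds of calculation, and where it stands among the steps of its class. C1-C2 and C7-C6 have to be made, C1-C7 has to be broken, and C6-C2 drops to a single bond. A class means here the same pattern of bonds that form, break or change their order, between the same elements; its members are steps of two public data sets, computed anew. The reactant is an open-chain ketene, neutral as drawn, with a quaternary carbon on its substituted end. C2 is the central ketene carbon, doubly bonded to its oxygen and to C6. C6 bears one hydrogen and a single bond to C1. C1 carries two methyl groups and the formyl carbon C7, and C7 bears one hydrogen and a doubly bonded oxygen. The formyl group changes its point of attachment: C1-C7 breaks and C7-C6 forms, so the group passes from C1 to the neighbouring C6. In the same step C1-C2 forms, which links C1 to the central ketene carbon. C1 and C6 stay bonded to each other throughout. The methyl groups and the hydrogens keep their carbons, and each oxygen keeps its carbon. The product is an isomer of the reactant, also neutral as drawn: a cyclopropanone with a new ring of three carbon atoms, C1, C2 and C6. C2 is now its ketone carbon, and C6 bears the formyl group. At the saddle point the reacting atoms form a ring of four atoms. Both barriers are electronic energies in the gas phase, counted from the minimum at the reactant end of the path, on geometries from B3LYP-D3(BJ)/def2-SVP. The barrier of this step: 67.6 kcal/mol at M06-2X/def2-TZVP; 69.1 kcal/mol at ωB97M-V/def2-TZVP; the move, +1.5 kcal/mol. Over 256 steps of the class, computed alike, that change has a median of +0.8 kcal/mol; its middle eight tenths run from -0.4 kcal/mol to +2.1 kcal/mol: this step lies inside that span. A next step of this class computed alike: its barrier at M06-2X/def2-TZVP plus the class's median, give or take 1.3 kcal/mol, is what to expect at ωB97M-V/def2-TZVP: it held in eight of ten or more of these steps. This step's own sum, 68.4 kcal/mol, misses its barrier at ωB97M-V/def2-TZVP by 0.7 kcal/mol: within the allowance; taken as it is, the barrier at M06-2X/def2-TZVP misses that at ωB97M-V/def2-TZVP by 1.5 kcal/mol; this step is itself among the 256 steps counted.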